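Which bonds change in the step `C[C@H:4]([CH3:1])[S@:6](c1ccc(OC(F)(F)F)cc1)=[O:2]>>C[CH:4]=[CH2:1].FC(F)(F)Oc1ccc([S:6][OH:2])cc1`, and what does the calculation give for its barrier beside the other steps of its class?

S6 carries three groups as drawn: the doubly bonded oxygen O2, the aryl ring with a trifluoromethoxy group para to sulfur, and the secondary carbon C4. C4 bears one hydrogen and two methyl groups. One of these methyl groups is C1, and H1 is one of its three hydrogens. The reacting atoms run in one chain from H1 through C1, C4 and S6 to O2.

As drawn, from left to right, this step is a sulfoxide syn elimination.

One bond forms and two break. H1 leaves C1: the C1-H1 bond breaks and the H1-O2 bond forms, which carries a hydrogen from carbon to the sulfinyl oxygen. The C4-S6 bond breaks in the same step, which parts the three-carbon fragment from sulfur. The products are two separate molecules. In propene, `[CH2:1]=[CH:4]C`, C1-C4 rises to a double bond, with C1 now a methylene end and C4 bearing one hydrogen and the remaining methyl group. In the sulfenic acid `[OH:2][S:6]c1ccc(OC(F)(F)F)cc1`, S6-O2 drops to a single bond, S6 bears the aryl ring and O2, and O2 bears the former H1 as a new hydroxyl group.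

Counted from the reactant at its lowest located minimum: electronic energies, gas phase, geometries from B3LYP-D3(BJ)/def2-SVP throughout.

This step's barrier is 22.3 kcal/mol at B3LYP-D3(BJ)/def2-SVP and 28.9 kcal/mol at B3LYP-D3(BJ)/def2-TZVP: it moves by +6.6 kcal/mol.

The class's own record, 65 steps computed alike: a median move of +6.5 kcal/mol, eight of ten from +5.8 kcal/mol to +7.3 kcal/mol: this step lies inside that span.

What carries over to a next step computed alike is the barrier at B3LYP-D3(BJ)/def2-SVP plus the class's median, with an allowance of 0.8 kcal/mol, as an estimate of the barrier at B3LYP-D3(BJ)/def2-TZVP: the sum lay that near in eight of ten or more of the steps counted.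

If nothing is added, this step's barrier at B3LYP-D3(BJ)/def2-SVP is 6.6 kcal/mol off the one at B3LYP-D3(BJ)/def2-TZVP; the sum with the median, 28.8 kcal/mol, is 0.1 kcal/mol off, within the allowance.

This step is one of the 65 steps counted.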